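Which number is the barrier of the step `C[N:7]=[N+:1]=[N-:6].Clc1ccccc1C[C:9]#[CH:3]>>C[n:7]1[n:1][n:6][c:9](Cc2ccccc2Cl)[cH:3]1`?

In `C[N:7]=[N+:1]=[N-:6]` a methyl group sits on N7, and N1 stands between N7 and N6. In `[CH:3]#[C:9]Cc1ccccc1Cl` C3 carries a hydrogen, while C9 carries a methylene link to a benzene ring with a chlorine beside that link. N7-C3 and N6-C9 form. The product `Cn1cc(Cc2ccccc2Cl)nn1` holds a ring of five atoms. As drawn, from left to right, this step is a 1,3-dipolar cycloaddition of an azide to an alkyne.

The forecaster judged the benzyl arm on C9 an ordinary alkyl substituent. The forecaster thought the chlorine too remote to influence the reacting carbons. The forecaster reasoned that neither partner would offer electronic help, and that the barrier would be that of an unactivated pair. For the reaction energy, the forecaster reasoned that two pi bonds would be traded for two sigma bonds. The forecaster expected the new ring to add stabilization and the step to release energy.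

To pin the word down, energies are given in electronic energy at ωB97M-V/def2-TZVP//B3LYP-D3(BJ)/def2-SVP in the gas phase and a barrier is counted from the separated molecules, unless something else is named. The calculation finds a barrier that comes to 20.4 kcal/mol in electronic energy above the separated molecules at ωB97M-V/def2-TZVP//B3LYP-D3(BJ)/def2-SVP in the gas phase. The blind forecast of 26.0 kcal/mol for the barrier in electronic energy above the separated molecules at ωB97M-V/def2-TZVP//B3LYP-D3(BJ)/def2-SVP in the gas phase was 5.6 kcal/mol too high.

The same saddle point can be quoted in other kinds of energy. Zero-point energy is the vibrational energy that a molecule retains in its lowest vibrational state. Including it brings a barrier that comes to 21.2 kcal/mol in electronic energy with zero-point energy above the separated molecules at ωB97M-V/def2-TZVP//B3LYP-D3(BJ)/def2-SVP in the gas phase. Enthalpy gives a barrier that comes to 20.9 kcal/mol in enthalpy above the separated molecules at ωB97M-V/def2-TZVP//B3LYP-D3(BJ)/def2-SVP in the gas phase. Free energy opens with a barrier that comes to 32.5 kcal/mol in free energy (harmonic, 1 atm) above the separated molecules at ωB97M-V/def2-TZVP//B3LYP-D3(BJ)/def2-SVP in the gas phase. A change of standard state yields a barrier that comes to 30.6 kcal/mol in free energy (harmonic, 1 M) above the separated molecules at ωB97M-V/def2-TZVP//B3LYP-D3(BJ)/def2-SVP in the gas phase. A separate treatment of the low modes yields a barrier that comes to 33.9 kcal/mol in free energy (low modes after Grimme, 1 atm) above the separated molecules at ωB97M-V/def2-TZVP//B3LYP-D3(BJ)/def2-SVP in the gas phase. With that treatment and the other standard state, the calculation arrives at a barrier that comes to 32.0 kcal/mol in free energy (low modes after Grimme, 1 M) above the separated molecules at ωB97M-V/def2-TZVP//B3LYP-D3(BJ)/def2-SVP in the gas phase.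

The level of theory is the next choice, and the geometries stay as they are: one set of structures, the saddle point and the minima on both sides as optimised at B3LYP-D3(BJ)/def2-SVP, gives a barrier in electronic energy above the separated molecules in the gas phase of 14.9 kcal/mol at B3LYP-D3(BJ)/def2-SVP, 18.3 kcal/mol at B3LYP-D3(BJ)/def2-TZVP, 18.9 kcal/mol at ωB97X-D/def2-SVP and 20.4 kcal/mol at ωB97M-V/def2-TZVP. Two of these levels can be set directly against the level of the geometries. With B3LYP-D3(BJ)/def2-SVP as the reference, B3LYP-D3(BJ)/def2-TZVP//B3LYP-D3(BJ)/def2-SVP gives a barrier, counted from the separated molecules, that is 3.4 kcal/mol higher, in electronic energy in the gas phase. With B3LYP-D3(BJ)/def2-SVP as the reference, ωB97X-D/def2-SVP//B3LYP-D3(BJ)/def2-SVP gives a barrier, counted from the separated molecules, that is 4.0 kcal/mol higher, in electronic energy in the gas phase.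

Continuum solvent comes last: at B3LYP-D3(BJ)/def2-SVP, in electronic energy, a conductor-like polarizable continuum model of acetonitrile in place of the gas phase raises the barrier, counted from the separated molecules, by 1.1 kcal/mol, and at B3LYP-D3(BJ)/def2-SVP, in electronic energy, the SMD (solvation model based on density) continuum model of acetonitrile in place of the gas phase moves the barrier, counted from the separated molecules, by 0.0 kcal/mol: the two values count as about the same. Next, at B3LYP-D3(BJ)/def2-SVP, in electronic energy, a conductor-like polarizable continuum model of toluene in place of the gas phase moves the barrier, counted from the separated molecules, by 0.7 kcal/mol: the two values count as about the same, and at B3LYP-D3(BJ)/def2-SVP, in electronic energy, the SMD (solvation model based on density) continuum model of toluene in place of the gas phase moves the barrier, counted from the separated molecules, by 0.5 kcal/mol: the two values count as about the same.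

The step leads to the product. The path ends with a reaction energy that comes to -73.3 kcal/mol in electronic energy between the minima at the two ends of the path at ωB97M-V/def2-TZVP//B3LYP-D3(BJ)/def2-SVP in the gas phase. The geometry level shows a reaction energy that comes to -72.0 kcal/mol in electronic energy between the minima at the two ends of the path at B3LYP-D3(BJ)/def2-SVP in the gas phase. The separate molecules give a reaction energy that comes to -76.0 kcal/mol in electronic energy between the separate, relaxed molecules of the two sides at ωB97M-V/def2-TZVP//B3LYP-D3(BJ)/def2-SVP in the gas phase. The blind forecast of -61.0 kcal/mol for the reaction energy in electronic energy between the separate, relaxed molecules of the two sides at ωB97M-V/def2-TZVP//B3LYP-D3(BJ)/def2-SVP in the gas phase was 15.0 kcal/mol too high.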